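What does the drawing itself settle, before any energy is asked for? Take the step as drawn: `[CH:9]#[N+:3][NH-:6].CC(C)[C:4]1=[CH:7]CCC1>>CC(C)[C@@:4]12CCC[C@@H:7]1[CH:9]=[N:3][NH:6]2`. In the first molecule, C9 carries one hydrogen and is triply bonded to N3, which bears the formal positive charge. N6, bonded to N3, carries one hydrogen and the formal negative charge. In the second molecule, C4 and C7 share the double bond of a five-membered carbon ring. C4 carries the isopropyl group and no hydrogen; C7 carries one hydrogen, and its remaining neighbour is a ring methylene.

As drawn, from left to right, this step is a 1,3-dipolar cycloaddition of a nitrile imine to an alkene.

Two bonds must form, C9-C7 and N6-C4, while C4-C7 drops to a single bond and C9-N3 to a double bond. The product holds a new five-membered ring made of C4, C7, C9, N3 and N6, and this ring shares C4-C7 with the carbon ring. The isopropyl group stays on C4.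

A careful reader now asks where the structures come from. The saddle point and the minima on both sides were optimised at B3LYP-D3(BJ)/def2-SVP, in gas phase. At the saddle point the reacting atoms form a ring of five atoms. Every other level named below is a single point on those structures.

Before any number is trusted, its convention has to be known. Unless something else is named, barriers are counted from the separated molecules and given in electronic energy, in the gas phase, at B3LYP-D3(BJ)/def2-SVP.

What does each other level do to the number for this one saddle point? Begin with the dispersion term. At B3LYP-D3(BJ)/def2-SVP, in electronic energy, the D3(BJ) dispersion term lowers the barrier, counted from the separated molecules, by 8.4 kcal/mol. What happens with another method and another basis set? Set against B3LYP-D3(BJ)/def2-SVP, M06-2X/6-31G(d)//B3LYP-D3(BJ)/def2-SVP raises the barrier, counted from the separated molecules, by 1.6 kcal/mol; both barriers are in electronic energy in the gas phase. And what of the remaining level? Set against B3LYP-D3(BJ)/def2-SVP, ωB97X-D/def2-TZVP//B3LYP-D3(BJ)/def2-SVP raises the barrier, counted from the separated molecules, by 5.7 kcal/mol; both barriers are in electronic energy in the gas phase.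

Those are differences only, and a sceptic wants the values behind them. How high is the barrier at each level? Keeping the structures of the saddle point and of the minima on both sides as B3LYP-D3(BJ)/def2-SVP gave them, the barrier in electronic energy above the separated molecules in the gas phase is 4.0 kcal/mol at B3LYP-D3(BJ)/def2-SVP, 12.4 kcal/mol at B3LYP/def2-SVP, 5.6 kcal/mol at M06-2X/6-31G(d) and 9.7 kcal/mol at ωB97X-D/def2-TZVP.

One question is still open: how far apart do the two ends of the step lie, with each side relaxed as separate molecules? The calculation yields a -64.4 kcal/mol reaction energy in electronic energy between the separate, relaxed molecules of the two sides at B3LYP-D3(BJ)/def2-SVP in the gas phase. Beside it stands a -55.7 kcal/mol reaction energy in electronic energy between the separate, relaxed molecules of the two sides at B3LYP/def2-SVP//B3LYP-D3(BJ)/def2-SVP in the gas phase. The remaining two values are a -73.5 kcal/mol reaction energy in electronic energy between the separate, relaxed molecules of the two sides at M06-2X/6-31G(d)//B3LYP-D3(BJ)/def2-SVP in the gas phase and a -66.7 kcal/mol reaction energy in electronic energy between the separate, relaxed molecules of the two sides at ωB97X-D/def2-TZVP//B3LYP-D3(BJ)/def2-SVP in the gas phase.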